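Somebody who sees only the structures starts from what is drawn, and the opening thought goes to the two ends of the open chain and to the triple bond: `CC(=O)O/[CH:5]=[CH:3]/[CH:2]=[CH2:7].O=[N+]([O-])[C:6]#[C:8]C(F)(F)F>>CC(=O)O[C@@H:5]1[CH:3]=[CH:2][CH2:7][C:6]([N+](=O)[O-])=[C:8]1C(F)(F)F`. As drawn, from left to right, this step is a Diels-Alder reaction with an alkyne as the dienophile. Partner A is `[CH2:7]=[CH:2]/[CH:3]=[CH:5]/OC(C)=O`, which bears C2, C3, C5 and C7, and partner B is `O=[N+]([O-])[C:6]#[C:8]C(F)(F)F`, which bears C6 and C8. Two bonds form, C7-C6 and C5-C8, and the product carries a ring of six carbons. On the chain, C5 bears the acetoxy group and C7 is a methylene end. On the triple bond, C6 bears the nitro group and C8 bears the trifluoromethyl group.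

How high should the barrier be? The forecaster reasoned that the acetoxy group on C5 would raise the electron density of the diene. It reasoned that the two groups on the alkyne would make that partner very electron-poor. The forecaster expected this polarity match to ease the climb. It judged the orientation drawn here to be the less polarity-favoured of the two, and it expected the barrier to sit somewhat above that of the other orientation.

What should the transition state look like? The forecaster expected an early transition state with long forming bonds. It reasoned that C7 would be the nucleophilic end of the diene and that C7-C6 should lead as the shorter bond. C5-C8 should lag because C5 carries the donor oxygen and should be the less nucleophilic terminus.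

How many stages does the path have? The path has a single stage.

How long are the forming bonds at the top of that path? The optimised structure has a C7-C6 distance of 2.28 Å at the transition state. The forecast of 2.15 Å for C7-C6 was 0.13 Å too short, which counts as a hit. The other forming bond comes with a C5-C8 distance of 2.57 Å. The forecast of 2.50 Å for C5-C8 was 0.07 Å too short, which counts as a hit. Side by side, C7-C6 at the transition state, 2.28 Å, is shorter than C5-C8, 2.57 Å. The finished ring has a C7-C6 distance of 1.50 Å at the product end of the path and a C5-C8 distance of 1.51 Å.

How far have the bonds come in electronic terms? The charges are IAO charges and the bond orders are of Wiberg's kind, in the IAO basis, at B3LYP-D3(BJ)/def2-SVP. The new bonds stand at a bond order of 0.25 for C7-C6 at the transition state and a bond order of 0.16 for C5-C8. As drawn, C2-C3 rises to a double bond, while C7-C2 and C3-C5 drop to single bonds and C6-C8 ends as a double bond. The chain shows a bond order of 1.28 for C2-C3, a bond order of 1.60 for C7-C2 and a bond order of 1.56 for C3-C5. The triple bond of partner B comes with a bond order of 2.46 for C6-C8. C7-C6 stands at 24% of its change in bond order, and C5-C8 stands at 16% of its change in bond order. The two forming bonds have made 20% of their change in bond order on average. The blind forecast that the transition state would be early holds: this is an early transition state.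

Where do the charges stand on the carbons of the new bonds? At the methylene end the calculation has -0.30 e on C7 at the reactant end of the path and -0.27 e on C7 at the transition state. The acetoxy-bearing end has 0.06 e on C5 at the reactant end of the path and 0.10 e on C5 at the transition state. The nitro-bearing carbon has 0.07 e on C6 at the reactant end of the path and 0.03 e on C6 at the transition state. The carbon with the trifluoromethyl group has -0.04 e on C8 at the reactant end of the path and -0.12 e on C8 at the transition state.

Which pair of frontier orbitals faces the narrower gap? Partner A has the HOMO of partner A at -6.2 eV at B3LYP-D3(BJ)/def2-SVP and the LUMO of partner A at -1.1 eV at B3LYP-D3(BJ)/def2-SVP. Partner B has the HOMO of partner B at -8.9 eV at B3LYP-D3(BJ)/def2-SVP and the LUMO of partner B at -3.7 eV at B3LYP-D3(BJ)/def2-SVP. The gap from the HOMO of partner A to the LUMO of partner B at B3LYP-D3(BJ)/def2-SVP, 2.5 eV, is smaller than the gap from the HOMO of partner B to the LUMO of partner A at B3LYP-D3(BJ)/def2-SVP, 7.8 eV.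

What does it cost to bring the two molecules into their shapes at the transition state, and what comes back? The energies now enter. As a convention, unless the sentence names something else, read every energy as electronic energy at M06-2X/def2-TZVP on geometries from B3LYP-D3(BJ)/def2-SVP in the gas phase and every barrier as measured from the separated molecules. For the cost of bending, the electronic distortion energy of partner B at B3LYP-D3(BJ)/def2-SVP in the gas phase, 11.7 kcal/mol, is larger than that of partner A, 10.3 kcal/mol. Against that stands an electronic interaction energy of -20.7 kcal/mol between the two distorted partners at the transition state at B3LYP-D3(BJ)/def2-SVP in the gas phase.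

What separates the two sides of the step, and how high is the climb between them? The two sides lie apart by a -81.0 kcal/mol reaction energy at M06-2X/def2-TZVP//B3LYP-D3(BJ)/def2-SVP in the gas phase, in electronic energy, between the separate, relaxed molecules of the two sides. The climb comes out as a 7.5 kcal/mol barrier at M06-2X/def2-TZVP//B3LYP-D3(BJ)/def2-SVP in the gas phase, in electronic energy, above the separated molecules. The blind forecast of 14.0 kcal/mol for the barrier in electronic energy above the separated molecules at M06-2X/def2-TZVP//B3LYP-D3(BJ)/def2-SVP in the gas phase was 6.5 kcal/mol too high.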